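In `O=[C:7]1[CH:8]=[CH:5][C@H:6]1c1ccco1` one bond has to break, C7-C6, and no new bond has to form. The starting molecule is a four-membered ring holding a carbonyl group and one double bond. Trace the ring atoms as C7, C8, C5 and C6, with C6 bonded back to C7. C6 is the saturated ring carbon, and it carries the furan ring. None of the hydrogens moves, and the furan ring keeps its drawn bonds.

Once C7-C6 is gone, the ring is open and the remaining bonds have to shift. C7-C8 rises to a double bond, and C7 becomes the middle carbon of a ketene. C8-C5 drops to a single bond. C5-C6 rises to a double bond.

The fork lies at that new alkene. C6 is a stereocentre as drawn, and in both products that centre has been replaced by an alkene geometry. The furan ring on C6 and the ketene chain on C5 can stand Z or E across C5-C6. The same bonds change on both paths, and each path goes by the name of the alkene it makes. The Z-alkene path is `O=[C:7]1[CH:8]=[CH:5][C@H:6]1c1ccco1>>O=[C:7]=[CH:8]/[CH:5]=[CH:6]\c1ccco1`. The E-alkene path is `O=[C:7]1[CH:8]=[CH:5][C@H:6]1c1ccco1>>O=[C:7]=[CH:8]/[CH:5]=[CH:6]/c1ccco1`.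

What I want from the calculation comes down to three questions. How far has the breaking bond gone at each transition state? How high is each barrier? Do the two products differ in energy?

Take the breaking bond, and note that the bond orders are of Wiberg's kind, in the IAO basis, at B3LYP-D3(BJ)/def2-SVP. In the optimised structures, C7-C6 stands at 60% of its change in bond order at the Z-alkene transition state, and C7-C6 stands at 56% of its change in bond order at the E-alkene transition state. Where does that place the saddle points on the way from ring to open chain? Here the transition state is central in both paths.

Now for the energies: what follows is electronic energy at ωB97M-V/def2-TZVP on geometries from B3LYP-D3(BJ)/def2-SVP in the gas phase, with each barrier counted from the minimum at the reactant end of the path, wherever nothing else is named. Both paths break one bond in one starting molecule, and their barriers can now stand side by side. Going from the Z-alkene path to the E-alkene path lowers the barrier in electronic energy above the minimum at the reactant end of the path at ωB97M-V/def2-TZVP//B3LYP-D3(BJ)/def2-SVP in the gas phase by 5.9 kcal/mol, from 28.7 kcal/mol to 22.8 kcal/mol. As the verdict on the fork, the E-alkene path is favoured over the Z-alkene path, of the paths computed.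

Next, the two paths set against each other, one question at a time. Do the products differ in energy? On that, the reaction energy in electronic energy between the minima at the two ends of the path at ωB97M-V/def2-TZVP//B3LYP-D3(BJ)/def2-SVP in the gas phase on the Z-alkene path, -6.3 kcal/mol, and that on the E-alkene path, -6.2 kcal/mol, are about the same. Does the breaking bond stand at a different point at the two saddle points? Here the share of its change in bond order that C7-C6 has made at the Z-alkene transition state, 60%, and that at the E-alkene transition state, 56%, are about the same.

A second pair of barriers belongs beside that gap. One route has a barrier of 24.3 kcal/mol in electronic energy above the minimum at the reactant end of the path at B3LYP-D3(BJ)/def2-SVP in the gas phase on the Z-alkene path. The other has a barrier of 17.8 kcal/mol in electronic energy above the minimum at the reactant end of the path at B3LYP-D3(BJ)/def2-SVP in the gas phase on the E-alkene path.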